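Start with what the drawn reactant, `CC(=O)[N:7]1[CH:1]=[CH:9][CH2:2]1`, places around its reacting atoms. N7 carries an acetyl group and belongs to a four-membered ring with C1, C9 and C2. C1 and C9 are joined by a double bond, C1 stands next to N7, and C2 is a methylene carbon between C9 and N7. The acetyl group is drawn alike on both sides of the step, which reads `CC(=O)[N:7]1[CH:1]=[CH:9][CH2:2]1>>CC(=O)/[N:7]=[CH:1]/[CH:9]=[CH2:2]`.

The step drawn here, read from left to right, is a ring opening of N-acyl-2-azetines to N-acyl-1-azadienes.

Reading the two sides, N7-C2 breaks. N7-C1 rises to a double bond, C9-C2 rises to a double bond, and C1-C9 drops to a single bond. The ring is gone, and an open chain remains with the acetyl group still on N7.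

Two matters stay open from the drawing alone. How high does the saddle point between these structures stand, and how far does that number differ from one level to another? The saddle point and the minima on both sides were optimised at B3LYP-D3(BJ)/def2-SVP in the gas phase, and every other level here is a single point on those geometries. This discussion concerns this one saddle point and ranks none of the levels. Throughout, energies are given in electronic energy at B3LYP-D3(BJ)/def2-SVP in the gas phase, unless something else is named, and a barrier is counted from the reactant at its lowest located minimum.

The starting figure for the ring opening is a barrier in electronic energy above the reactant at its lowest located minimum at B3LYP-D3(BJ)/def2-SVP in the gas phase that comes to 35.8 kcal/mol. Of the other levels, two share one basis set and two share a second, and each pair can be taken in turn. The first single point of the opening pair returns a barrier in electronic energy above the reactant at its lowest located minimum at B3LYP/6-31G(d)//B3LYP-D3(BJ)/def2-SVP in the gas phase that comes to 33.9 kcal/mol. Its partner returns a barrier in electronic energy above the reactant at its lowest located minimum at B3LYP-D3(BJ)/6-31G(d)//B3LYP-D3(BJ)/def2-SVP in the gas phase that comes to 33.8 kcal/mol. In the second pair, the calculation yields a barrier in electronic energy above the reactant at its lowest located minimum at M06-2X/def2-TZVP//B3LYP-D3(BJ)/def2-SVP in the gas phase that comes to 38.9 kcal/mol. The remaining level yields a barrier in electronic energy above the reactant at its lowest located minimum at ωB97X-D/def2-TZVP//B3LYP-D3(BJ)/def2-SVP in the gas phase that comes to 38.6 kcal/mol.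

Now the far end of the path, where the open chain stands against the ring. The step carries a reaction energy in electronic energy between the separate, relaxed molecules of the two sides at B3LYP-D3(BJ)/def2-SVP in the gas phase that comes to -12.7 kcal/mol. The opening pair of single points brings a reaction energy in electronic energy between the separate, relaxed molecules of the two sides at B3LYP/6-31G(d)//B3LYP-D3(BJ)/def2-SVP in the gas phase that comes to -15.8 kcal/mol. Its partner brings a reaction energy in electronic energy between the separate, relaxed molecules of the two sides at B3LYP-D3(BJ)/6-31G(d)//B3LYP-D3(BJ)/def2-SVP in the gas phase that comes to -15.0 kcal/mol. The second pair opens with a reaction energy in electronic energy between the separate, relaxed molecules of the two sides at M06-2X/def2-TZVP//B3LYP-D3(BJ)/def2-SVP in the gas phase that comes to -11.7 kcal/mol. It closes with a reaction energy in electronic energy between the separate, relaxed molecules of the two sides at ωB97X-D/def2-TZVP//B3LYP-D3(BJ)/def2-SVP in the gas phase that comes to -10.9 kcal/mol.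

Back at the saddle point, how large is each shift, and in which direction, when the levels are taken in the same order? For the opening single point, set against B3LYP-D3(BJ)/def2-SVP, B3LYP/6-31G(d)//B3LYP-D3(BJ)/def2-SVP lowers the barrier, counted from the reactant at its lowest located minimum, by 1.9 kcal/mol, both in electronic energy in the gas phase. For its partner, set against B3LYP-D3(BJ)/def2-SVP, B3LYP-D3(BJ)/6-31G(d)//B3LYP-D3(BJ)/def2-SVP lowers the barrier, counted from the reactant at its lowest located minimum, by 2.0 kcal/mol, both in electronic energy in the gas phase. Turning to the second pair, set against B3LYP-D3(BJ)/def2-SVP, M06-2X/def2-TZVP//B3LYP-D3(BJ)/def2-SVP raises the barrier, counted from the reactant at its lowest located minimum, by 3.1 kcal/mol, both in electronic energy in the gas phase. For the remaining level, set against B3LYP-D3(BJ)/def2-SVP, ωB97X-D/def2-TZVP//B3LYP-D3(BJ)/def2-SVP raises the barrier, counted from the reactant at its lowest located minimum, by 2.8 kcal/mol, both in electronic energy in the gas phase.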